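For the step that joins `NOC[OH:1]` to `[N:3]#[N:6]`, how high is the barrier, and how far does the number differ from level to level?

In `NOC[OH:1]`, O1 and H1 make up a hydroxyl group on a methylene carbon, and that carbon also carries the oxygen of an aminooxy group, which stays outside the bond changes. The other reactant, `[N:3]#[N:6]`, has no group on either nitrogen: N3 and N6 share a triple bond. The whole reaction is `NOC[OH:1].[N:3]#[N:6]>>NOC[O:1]/[N:3]=[N:6]\[H]`. Reading the two sides against each other, O1-H1 breaks, O1-N3 forms and N6-H1 forms, all in the same step. N3-N6 is drawn as a triple bond in the reactant and as a double bond in the product `[H]/[N:6]=[N:3]\[O:1]CON`. At the saddle point, O1, N3, N6 and H1 form a ring of four atoms.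

That saddle point and the minima on both sides were optimised at B3LYP-D3(BJ)/def2-SVP. The other two levels, M06-2X/def2-TZVP and ωB97M-V/def2-TZVP, are single points on those geometries. What does going to each of them do to the barrier? Unless something else is named, an energy here is an electronic energy at B3LYP-D3(BJ)/def2-SVP in the gas phase, and a barrier is counted from the separated molecules.

Taking M06-2X/def2-TZVP to begin with, in electronic energy in the gas phase, the change from B3LYP-D3(BJ)/def2-SVP to M06-2X/def2-TZVP//B3LYP-D3(BJ)/def2-SVP raises the barrier, counted from the separated molecules, by 15.8 kcal/mol. For the remaining level, in electronic energy in the gas phase, the change from B3LYP-D3(BJ)/def2-SVP to ωB97M-V/def2-TZVP//B3LYP-D3(BJ)/def2-SVP raises the barrier, counted from the separated molecules, by 11.5 kcal/mol.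

What, then, are the barriers themselves, beginning with the geometry's own level? With the saddle point and the minima on both sides kept as optimised at B3LYP-D3(BJ)/def2-SVP, the barrier in electronic energy above the separated molecules in the gas phase comes to 83.7 kcal/mol at B3LYP-D3(BJ)/def2-SVP, 99.5 kcal/mol at M06-2X/def2-TZVP and 95.2 kcal/mol at ωB97M-V/def2-TZVP.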